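`C=C[N:3]=[N+:8]=[N-:4].C1COC(C[C:2]#[CH:1])O1>>C=C[n:3]1[n:8][n:4][cH:1][c:2]1CC1OCCO1`

`C=C[N:3]=[N+:8]=[N-:4].FC(F)(F)C[C:2]#[CH:1]>>C=C[n:3]1[n:8][n:4][cH:1][c:2]1CC(F)(F)F`

The pair shown is made of two reactions of a single class: from left to right as drawn, a 1,3-dipolar cycloaddition of an azide to an alkyne each time.

Same in both the 1,3-dioxolan-2-yl member and the trifluoromethyl member: the left-hand side holds two molecules. One is vinyl azide, with the vinyl group on N3, N8 in the middle of the nitrogen chain and N4 at its end. The other is a terminal alkyne, with hydrogen on C1 and C2 as the inner alkyne carbon. The right-hand side holds one molecule, built on a five-membered ring of N3, N8, N4, C1 and C2. Two bonds are new there: N3-C2 and N4-C1. Gone are the C2-C1 triple bond and the formal charges on N8 and N4. No bonded pair of atoms on the left is parted on the right, so nothing breaks outright.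

The one changed group hangs on the methylene carbon attached to C2. In the 1,3-dioxolan-2-yl member it is a five-membered ring with two oxygens, joined through the carbon between them. In the trifluoromethyl member it is a carbon carrying three fluorines. On the left, that methylene is attached to alkyne carbon C2; on the right, to ring carbon C2, next to N3. On both sides the methylene stands between the group and C2, so the group is further off: neither on an atom whose bonds change nor next to one.

Lower means further towards the negative; at 1.0 kcal/mol or less apart, two reaction energies are too close to call; the reaction energies compared are electronic ones, for the gas phase; at neither level is a structure relaxed again: reactants and products stand as optimised at B3LYP-D3(BJ)/def2-SVP; one definition serves both members: right-hand side less left-hand side, taken between the separate, relaxed molecules of the two sides.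

At B3LYP/def2-SVP, -67.4 kcal/mol is computed as the reaction energy of the 1,3-dioxolan-2-yl member, -66.2 kcal/mol as that of the trifluoromethyl member; the difference comes to 1.2 kcal/mol, and the lower value belongs to the 1,3-dioxolan-2-yl member.

For the reaction energy at B3LYP-D3(BJ)/def2-SVP the calculation returns -75.0 kcal/mol for the 1,3-dioxolan-2-yl member and -72.3 kcal/mol for the trifluoromethyl member: a difference of 2.7 kcal/mol, and the 1,3-dioxolan-2-yl member lies lower.

The difference, the trifluoromethyl member's reaction energy less the 1,3-dioxolan-2-yl member's, is itself a reaction energy: that of a formal exchange, the trifluoromethyl member's reaction run forwards and the 1,3-dioxolan-2-yl member's run backwards.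

The shifts from B3LYP/def2-SVP to B3LYP-D3(BJ)/def2-SVP are -7.6 kcal/mol (the 1,3-dioxolan-2-yl member) and -6.1 kcal/mol (the trifluoromethyl member); the difference between the two changes by 1.5 kcal/mol, from +1.2 kcal/mol to +2.7 kcal/mol.

The count for this class covers 420 pairs built from 327 reactions: a pair's difference changes by a median of 0.5 kcal/mol, against 6.4 kcal/mol for a reaction energy alone, both as sizes; in eight pairs out of ten the change is 1.0 kcal/mol or less; a lower member is named at B3LYP/def2-SVP in 267 pairs; at B3LYP-D3(BJ)/def2-SVP that member stays lower in 229, gives way in 3, and the call is too close in 35; this pair was itself counted.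

If the pair is a new one of this class, no correction is applied: the difference at B3LYP/def2-SVP is taken over at B3LYP-D3(BJ)/def2-SVP, and eight times out of ten that misses by 1.0 kcal/mol or less; of the 267 ranked pairs the ranking survives in 229; the 0.5 kcal/mol of a difference compares with 6.4 kcal/mol for a reaction energy on its own: at least double; the accuracy of either level is not what these counts test.

In this pair the difference changes by 1.5 kcal/mol, outside the rule's 1.0 kcal/mol; at B3LYP/def2-SVP as at B3LYP-D3(BJ)/def2-SVP, the lower reaction energy belongs to the 1,3-dioxolan-2-yl member.

How often such an estimate holds was counted on some computed cases of the class; for further cases it may hold less often.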